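Each alkyne carbon in `C[C:2]#[C:6]C`, C2 and C6, carries one methyl group beside the triple bond. In `COc1ccc([S:1][OH:4])cc1` the sulfur S1 is bonded directly to a benzene ring, which has a methoxy group in the para position; S1 also holds O4, and O4 holds H4. The step as drawn is `C[C:2]#[C:6]C.COc1ccc([S:1][OH:4])cc1>>COc1ccc([S@@:1](/[C:6](C)=[CH:2]/C)=[O:4])cc1`. The step drawn here, read from left to right, is a syn addition of a sulfenic acid to an alkyne over five centres, giving the vinyl sulfoxide. Reading the labels, H4 and S1 go to the alkyne carbons, one on each. Two bonds form and one breaks: O4-H4 breaks, while C2-H4 and C6-S1 form. The C2-C6 bond drops to a double bond. In the product C6 bears S1 and a methyl group, C2 bears the former H4 and a methyl group, and S1 and H4 are drawn on the same side of that double bond. S1 now carries the ring, C6 and O4, with O4 drawn doubly bonded to it, and the drawing fixes one configuration at this sulfur. Barriers from the separated molecules, in electronic energy, in the gas phase, on geometries optimised at B3LYP-D3(BJ)/def2-SVP. 9.5 kcal/mol at B3LYP-D3(BJ)/def2-SVP, 10.9 kcal/mol at B3LYP-D3(BJ)/def2-TZVP: this step's barrier moves by +1.4 kcal/mol between the two. That move has a median of +1.7 kcal/mol in its class (338 steps computed alike) and runs from +1.2 kcal/mol to +2.8 kcal/mol in eight of ten: this step lies inside that span. The barrier at B3LYP-D3(BJ)/def2-TZVP of a next step computed alike is estimated by its barrier at B3LYP-D3(BJ)/def2-SVP with the class's median added, give or take 1.1 kcal/mol: in eight of ten cases or more a counted step stayed within the allowance. Left as they are, this step's two barriers are 1.4 kcal/mol apart; adding the median gives 11.2 kcal/mol and leaves 0.3 kcal/mol: within the allowance. This step is one of the 338 steps counted.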